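Two bonds have to break and no new pair of atoms is joined: in `COc1cccc([C:6]2=[CH:7][CH2:9][C:2](=O)[O:5][C@H:1]2C)c1`, C9-C2 breaks, C1-O5 breaks, C9-C7 rises to a double bond, C6-C1 rises to a double bond, O5-C2 rises to a double bond, and C7-C6 drops to a single bond. The starting material is a cyclic ester, a lactone whose six-membered ring consists of five carbon atoms and one oxygen atom, with one carbon-carbon double bond inside the ring. Going round the ring from the carbonyl carbon C2, the atoms are the ring oxygen O5, the methine carbon C1, the alkene carbon C6, the alkene carbon C7 and the methylene carbon C9, which is joined back to C2. C2 also carries the unlabelled carbonyl oxygen. C1 is a stereocentre: it bears a methyl group and a hydrogen atom, and its ring neighbours are O5 and C6. C6 bears the aryl substituent, a phenyl ring with a methoxy group meta to the point of attachment. C7 bears one hydrogen atom and C9 two. Two molecules come out of the reaction. One is carbon dioxide, made up of C2, O5 and the carbonyl oxygen. The other is the open-chain diene `[CH2:9]=[CH:7]/[C:6](=[CH:1]/C)c1cccc(OC)c1`, whose chain runs from C9 through C7 and C6 to C1. C9 is now a terminal methylene group, and with C7 it forms a vinyl group on C6. C6 keeps the aryl substituent and is the branching point of the diene. C1 keeps its methyl group and its hydrogen atom and is now an alkene carbon, the stereocentre of the lactone being gone. Written with its labels, the whole step is `COc1cccc([C:6]2=[CH:7][CH2:9][C:2](=O)[O:5][C@H:1]2C)c1>>COc1cccc(/[C:6]([CH:7]=[CH2:9])=[CH:1]\C)c1.O=[C:2]=[O:5]`.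

55 reactions that we have computed ourselves make up a card of this reaction's class: each, as drawn, a retro-hetero-Diels-Alder loss of carbon dioxide from a 3,6-dihydro-2-pyranone to a diene, each with a path that joins its two ends; all of them are computed here along the path that forms the new stereogenic double bond in the (Z) form, and start from a 3,6-dihydro-2-pyranone with groups at position 6 and on the double bond. Energies are electronic energies at ωB97M-V/def2-TZVP//B3LYP-D3(BJ)/def2-SVP in the gas phase; a barrier counts from the minimum at the reactant end of the path. On the card the middle eight tenths of the barriers run from 42.1 kcal/mol to 50.2 kcal/mol, around a median of 46.4 kcal/mol. Tried on its own members, each left out in turn, the median of the others misses the calculated barrier by 2.9 kcal/mol on the mean; 31% of these estimates lie within two kcal/mol. For this reaction the estimate, the median of the other members, is 46.5 kcal/mol. Calculated, the barrier is 42.6 kcal/mol. This barrier lies inside the span in which eight of ten of the card's barriers lie. The estimate is 3.9 kcal/mol too high; this miss is larger than the card's mean error, 2.9 kcal/mol. At the saddle point, C9-C2: between 1.72 Å and 1.79 Å in eight of ten of the card's reactions, 1.76 Å by the card's estimate, 1.76 Å in the calculation; C1-O5: between 2.19 Å and 2.29 Å in eight of ten of the card's reactions, 2.25 Å by the card's estimate, 2.22 Å in the calculation. By how far its bonds have changed, this is a central transition state.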